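`CC(C)[N+:4](C)([O-:9])[C:7](C)(C)C`

Question: for the shift of the tert-butyl carbon C7 from N4 to O9 in `CC(C)[N+:4](C)([O-:9])[C:7](C)(C)C`, giving `CC(C)[N:4](C)[O:9][C:7](C)(C)C`, how high is the barrier, how long are the two changing bonds at the saddle point, and where along the way does the transition state lie?

The forecaster could see the two drawn structures, the list of bonds that change, and the method and medium that were asked for. It saw no energy, no optimised geometry and no charge. What the drawing shows is plain enough. N4 is a quaternary nitrogen with a formal positive charge. It carries an isopropyl group, a methyl group, the tert-butyl carbon C7 and the formally negative O9. In the product N4 is neutral and has three substituents, and O9 sits between N4 and C7. The bond between N4 and O9 is drawn in both structures. C7-N4 breaks and C7-O9 forms, and nothing else in the skeleton is touched.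

From this the forecaster reasoned that C7 would bridge N4 and O9 in a three-centre arrangement at the saddle point. It reasoned that C7 would stand roughly equally distant from both atoms, and that both partial bonds should be stretched beyond ordinary single bonds because the nitrogen-oxygen bond beneath them would stay short. On the barrier, the forecaster argued that loosening C7-N4 would put radical or cationic character on C7, and that the three methyl groups should stabilise this character. It thought that this help would bring the cost down, yet it expected the cleavage of a carbon-nitrogen bond without further assistance to remain costly. As to position, the forecaster judged that the transition state would be central, since the bridged geometry was thought to lie midway between the two bonding situations.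

Now the geometry from the calculation. In the reactant minimum the optimised structure has C7-N4 at 1.62 Å at the reactant end of the path. The saddle point shows C7-N4 at 2.04 Å at the transition state. On this breaking bond, the forecast of 2.25 Å for C7-N4 came out 0.21 Å too long. The bond to oxygen is found as C7-O9 at 2.09 Å, and the path ends with C7-O9 at 1.45 Å at the product end of the path. The blind forecast of 2.20 Å for C7-O9 at the transition state came out 0.11 Å too long, which counts as a hit.

The height of the saddle point needs a convention: the level is ωB97M-V/def2-TZVP//B3LYP-D3(BJ)/def2-SVP in the gas phase and the energies are given in electronic energy, unless something else is named; a barrier is counted from the minimum at the reactant end of the path. The climb comes out as a barrier of 52.6 kcal/mol in electronic energy above the minimum at the reactant end of the path at ωB97M-V/def2-TZVP//B3LYP-D3(BJ)/def2-SVP in the gas phase. For the energy, the blind forecast of 27.0 kcal/mol for the barrier in electronic energy above the minimum at the reactant end of the path at ωB97M-V/def2-TZVP//B3LYP-D3(BJ)/def2-SVP in the gas phase came out 25.6 kcal/mol too low. Across the whole step the computation yields a -23.0 kcal/mol reaction energy in electronic energy between the minima at the two ends of the path at ωB97M-V/def2-TZVP//B3LYP-D3(BJ)/def2-SVP in the gas phase.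

What remains is how far the bonding has changed at the saddle point. A word on definitions: charges are IAO charges and bond orders are Wiberg bond orders in the IAO basis, at B3LYP-D3(BJ)/def2-SVP. The migrating carbon keeps a C7-N4 bond order of 0.38 at the transition state and has a C7-O9 bond order of 0.27. Expressed as progress, C7-N4 stands at 55% of its change in bond order, while C7-O9 stands at 23% of its change in bond order. On average the two forming and breaking bonds stand at 39% of their change in bond order. Concerning the place of the saddle point along the path, the blind forecast that the transition state would be central does not hold: this is an early transition state.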